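How far along its path does the saddle point of this step lie, and does the step stand with the others of its class?

Let us start with the bonds to be made and broken, which the atom labels in the reaction as drawn let us name: `C[Si](C)(C)C[CH2:7][CH2:2][S@:3](C)=[O:5]>>C[S:3][OH:5].C[Si](C)(C)C[CH:7]=[CH2:2]`. As drawn, from left to right, this step is a sulfoxide syn elimination.

Take the left side slowly, atom by atom. The reactant is a sulfoxide, `C[Si](C)(C)C[CH2:7][CH2:2][S@:3](C)=[O:5]`, and it carries no formal charges as drawn. S3 holds three groups: a methyl group, the oxygen O5 through a double bond, and the methylene carbon C2. C2 is bonded to S3 and to C7, and its remaining two bonds go to hydrogen. C7 is a methylene carbon as well. It holds H7, one further hydrogen that is not labelled, and a methylene group that is bonded to silicon. That silicon also carries three methyl groups, so C7 bears a trimethylsilylmethyl group, and one methylene group stands between silicon and C7. The sulfinyl group therefore sits on C2, and the hydrogen H7 sits on the neighbouring carbon.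

Now go through the changes one at a time. H7-C7 breaks. H7-O5 forms, so the hydrogen passes from carbon to the sulfoxide oxygen. C2-S3 breaks, and that cuts the one molecule into two. C7-C2 rises to a double bond, and S3-O5 drops to a single bond. That makes two bonds that break and one that forms, with one carbon-carbon bond gaining in order between the two carbons that lose their partners.

The right side can then be read directly. One product is `CSO`, a sulfenic acid: sulfur keeps its methyl group and its oxygen, and the oxygen now holds H7. The other product is `[CH2:2]=[CH:7]C[Si](C)(C)C`, an alkene. In it C2 is a methylene end, and C7 carries one hydrogen and the trimethylsilylmethyl group. The methyl group on sulfur and the whole trimethylsilylmethyl group pass through the step as drawn with their own bonds untouched, and silicon takes part in none of the listed bond changes.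

How far a bond has come means the share that it has made of its change in Wiberg bond order between the path's two ends; energies are electronic, at B3LYP-D3(BJ)/def2-SVP, in the gas phase, counted from the minimum at the reactant end of the path. 25.0 kcal/mol is the barrier, +1.9 kcal/mol the reaction energy. The saddle point in numbers: H7-O5 1.30 Å (bond order 0.40), H7-C7 1.32 Å (bond order 0.48) and C2-S3 2.42 Å (bond order 0.41). 51%: so far, on the mean, the three forming and breaking bonds have come at the saddle point; over 65 steps of the class, computed alike, the median is 50%, and the middle eight tenths run from 49% to 52%: this step lies at the upper edge of that span, within a point of its end. Cut in two at their median reaction energy, +1.2 kcal/mol, these steps stand so: the half with the lower reaction energies has its saddle points at a median of 50%, the other half at 51%: within a point of each other: in this class the two halves do not part; this step is of the half with the higher reaction energies. Three classes, computed alike and ordered by their median reaction energies, each with that median and, behind it, the median of how far the bonds have come at its saddle points: 231 steps of the kind a diimide reduction of an alkene: -71.4 kcal/mol, 21%; 176 steps of the kind a 6 pi electrocyclic ring closure: -22.7 kcal/mol, 40%; this step's own class, 65 steps: +1.2 kcal/mol, 50%. A next step of this step's class has 2 points to allow for around the class's median: eight of ten or more of its steps keep within that. The def2-SVP basis is too small for the bonds of oxidised sulfur. With the geometries unchanged, a better level, ωB97M-V/def2-TZVP, gives this step a barrier of 35.4 kcal/mol and a reaction energy of +9.2 kcal/mol. At ωB97M-V/def2-TZVP the median reaction energy for this step's class would be about +10 kcal/mol in place of +1.2 kcal/mol.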